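`CC[C:6](C)=[N+:4]=[N-:9].N#CC[C:7]#[CH:5]>>CC[C@:6]1(C)[N:4]=[N:9][C:7](CC#N)=[CH:5]1`

`CC[C:6](C)=[N+:4]=[N-:9].c1cc([C:7]#[CH:5])ccn1>>CC[C@:6]1(C)[N:4]=[N:9][C:7](c2ccncc2)=[CH:5]1`

As drawn, from left to right, either reaction is a 1,3-dipolar cycloaddition of a diazo compound to an alkyne.

In both the cyanomethyl member and the 4-pyridyl member, one diazo compound reacts: C6 carries an ethyl and a methyl group and is doubly bonded to N4, which bears the formal positive charge, and N4 is doubly bonded to the terminal N9, which bears the formal negative charge. The other molecule in each case is a terminal alkyne, with a hydrogen on C5 and a triple bond from C5 to C7. Two bonds form, C6-C5 and N9-C7, and no bond breaks. C6-N4 drops to a single bond, and C5-C7 drops to a double bond. The one group that is changed stands on C7, an atom that gains a bond. In the cyanomethyl member it is a methylene carbon bearing a cyano group; in the 4-pyridyl member it is a pyridine ring, attached to C7 through the ring carbon opposite the ring nitrogen. Each product is an uncharged five-membered ring of C6, N4, N9, C7 and C5, with a double bond between the two nitrogens. C6 keeps its ethyl and methyl groups, and the changed group remains on C7.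

The zero of both barriers is the separated molecules; which barrier is the lower is said only for gaps over 1.0 kcal/mol; the numbers compared are electronic energies at B3LYP-D3(BJ)/def2-SVP; each structure is the one optimised in the gas phase, with the solvent model added by a single-point calculation. In the gas phase one finds a barrier of 5.7 kcal/mol for the cyanomethyl member and of 5.9 kcal/mol for the 4-pyridyl member, a gap of 0.2 kcal/mol: too close to call. The cyanomethyl member's barrier stands at 7.3 kcal/mol and the 4-pyridyl member's at 5.3 kcal/mol in a conductor-like polarizable continuum model of acetonitrile; the 4-pyridyl member's is the lower by 2.0 kcal/mol. With the change of medium the cyanomethyl member's barrier moves by +1.6 kcal/mol and the 4-pyridyl member's by -0.6 kcal/mol; with its sign, as the 4-pyridyl member's barrier less the cyanomethyl member's, the gap reads +0.2 kcal/mol and then -2.0 kcal/mol: a move of 2.2 kcal/mol. Taking the counted pairs of the class together, 326 pairs of 312 reactions, a single barrier moves by a median of 1.5 kcal/mol, the gap of a pair by a median of 0.6 kcal/mol, signs left aside; eight of ten gaps stay within 1.4 kcal/mol; among the 225 pairs with a called gap in the gas phase the order is the same in the conductor-like model of acetonitrile for 203, the other way round for 1 and too close to call for 21; this pair is among those counted. Should a further pair of this class come up, the gap in the conductor-like model of acetonitrile is usually found within 1.4 kcal/mol of the gap in the gas phase; against a gap's 0.6 kcal/mol, a barrier's own median move is 1.5 kcal/mol: twice as much or more; these numbers leave aside how near the continuum model comes to the truth. This pair's gap moves by 2.2 kcal/mol, beyond the allowance of 1.4 kcal/mol; too close to call in the gas phase, the pair's order is called in the conductor-like model of acetonitrile: the 4-pyridyl member has the lower barrier.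

How often such an estimate holds was counted on some computed cases of the class; for further cases it may hold less often.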